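Let us begin with what we can draw. On the left of the board we put `CC(=O)[C:6](C)=[N+:2]=[N-:3]`, and beside it `C[C:7]#[C:5]c1ccco1`. C6 carries a methyl group and an acetyl group, and it is bonded to N2, which in turn is bonded to the terminal N3. In the alkyne, C7 carries a methyl group and C5 carries a furyl ring, attached through the ring carbon next to the ring oxygen. C6 has no hydrogen on it, and in the product it will hold four groups: the methyl group, the acetyl group, N2 and one alkyne carbon.

Now the fork. The diazo unit has two ends, C6 and N3, and the alkyne has two carbons, C7 and C5, and we can join them in two ways. Path 1 is `CC(=O)[C:6](C)=[N+:2]=[N-:3].C[C:7]#[C:5]c1ccco1>>CC(=O)[C@@:6]1(C)[N:2]=[N:3][C:5](c2ccco2)=[C:7]1C`: here C6-C7 forms and N3-C5 forms. Path 2 is `CC(=O)[C:6](C)=[N+:2]=[N-:3].C[C:7]#[C:5]c1ccco1>>CC(=O)[C@:6]1(C)[N:2]=[N:3][C:7](C)=[C:5]1c1ccco1`: here C6-C5 forms and N3-C7 forms. The same five atoms close the ring in each drawn product, and on both paths C6-N2 drops to a single bond and C5-C7 drops from a triple to a double bond. What differs is where the substituents land. On path 1 the methyl group on C7 stands next to C6, and the furyl ring on C5 stands next to N3. On path 2 those two groups trade places: the furyl ring on C5 stands next to C6, and the methyl group on C7 stands next to N3. Both paths go through a transition state in which the reacting atoms form a ring of five atoms, with the acetyl group s-trans.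

What would we say from the drawing alone? The forecaster reasoned that the largest frontier coefficient of the dipole would sit on C6. It reasoned that the furyl ring would push the large coefficient of the alkyne onto C7, and that matching large with large would pair C6 with C7 and N3 with C5. The forecaster argued that path 2 would bring two large ends together at C6 and C5, and that path 1 would place only a methyl group beside the new quaternary center. The forecaster expected that path 1 would have the lower barrier.

Unless the sentence names something else, read every energy as electronic energy at ωB97M-V/def2-TZVP on geometries from B3LYP-D3(BJ)/def2-SVP in the gas phase and every barrier as measured from the separated molecules. The blind forecast that path 1 would have the lower barrier does not hold: the barrier in electronic energy above the separated molecules at ωB97M-V/def2-TZVP//B3LYP-D3(BJ)/def2-SVP in the gas phase on path 2, 17.9 kcal/mol, and that on path 1, 17.6 kcal/mol, are about the same. In the calculation, the barrier in electronic energy above the separated molecules at ωB97M-V/def2-TZVP//B3LYP-D3(BJ)/def2-SVP in the gas phase of path 1 and that of path 2 lie 0.3 kcal/mol apart, which counts as about the same. Path 1 and path 2 lie too close to name a winner.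

We turn to the saddle points themselves, and we need one convention for them: the charges are IAO charges and the bond orders are of Wiberg's kind, in the IAO basis, at B3LYP-D3(BJ)/def2-SVP. The transition state is early in both paths. The two paths are about the same in the mean share of their change in bond order that the two forming bonds have made, the charge on C6 and the synchronicity, all at the transition state. What we can still compare is the charge, atom by atom, around the forming ring. We start at the nitrogen end, where the calculation has it that the charge on N3 at the transition state of path 1, -0.05 e, is more positive than that at the transition state of path 2, -0.09 e. Then the alkyne carbons. Path 1 shows -0.11 e on C5 at the transition state of path 1 and -0.05 e on C7. Path 2 shows -0.10 e on C5 at the transition state of path 2 and -0.02 e on C7.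

For the two products on the right of the board, the calculation has it that the reaction energy in electronic energy between the separate, relaxed molecules of the two sides at ωB97M-V/def2-TZVP//B3LYP-D3(BJ)/def2-SVP in the gas phase on path 2, -52.9 kcal/mol, is lower than that on path 1, -51.7 kcal/mol. Finally we put the same two saddle points at the level of the geometries: the barrier in electronic energy above the separated molecules at B3LYP-D3(BJ)/def2-SVP in the gas phase on path 2, 14.5 kcal/mol, and that on path 1, 14.1 kcal/mol, are about the same.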